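Notes to self on the fork from `C=[C:2](C)[N:8]([NH2:1])[CH2:5][CH:6]=[O:7]`. Bonds to keep track of, by label. Channel 1: C2-C6 forms, O7-H1 forms, N8-C2 breaks, N1-H1 breaks. Channel 2: C2-H6 forms, C6-H6 breaks, N8-C2 breaks, C5-C6 breaks. The one bond on both lists is N8-C2, the link between the isopropenyl carbon and the substituted nitrogen.

Channel 1 written in full is `C=[C:2](C)[N:8](C[CH:6]=[O:7])[NH2:1]>>[H]/[N:1]=[N:8]/C[CH:6]([OH:7])[C:2](=C)C`. The isopropenyl group is handed from N8 to the aldehyde carbon C6, and H1 of the amino group goes to the carbonyl oxygen. The product is one molecule, `[H]/N=N/CC(O)C(=C)C`, and the reacting atoms make a ring of six at the saddle point.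

Channel 2 is `C=[C:2](C)[N:8](N)[CH2:5][CH:6]=[O:7]>>[O+:7]#[C-:6].N[N:8]=[CH2:5].C=[CH:2]C`. Here the aldehyde hydrogen H6 goes to C2, and the molecule comes apart into three products: `[C-]#[O+]`, `C=NN` and `C=CC`. The ring of reacting atoms has five members.

Questions to answer. How stretched is the shared bond at each saddle point? Which of the changing bonds has come furthest in each? How high is each barrier?

Geometry of channel 1: the calculation gives lengths of 1.96 Å for C2-C6 and 1.79 Å for O7-H1 and 2.16 Å for N8-C2 and 1.05 Å for N1-H1 at the transition state of channel 1. Before any talk of progress, a convention: the bond orders are of Wiberg's kind, in the IAO basis and the charges are IAO charges, at B3LYP-D3(BJ)/def2-SVP on the data set's geometries. On the two heavy-atom bonds, N8-C2 is further along than C2-C6 at the transition state of channel 1. On the new carbon-carbon bond against the hydrogen transfer, C2-C6 is further along than N1-H1 at the transition state of channel 1, and N1-H1 and O7-H1 are about equally far along at the transition state of channel 1. Overall, the transition state of channel 1 is early. Charges worth noting around the hydrogen: the calculation puts -0.53 e on O7 at the transition state of channel 1, with 0.27 e on H1.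

Geometry of channel 2: the saddle point shows lengths of 1.27 Å for C2-H6 and 1.46 Å for C6-H6 and 2.00 Å for N8-C2 and 1.69 Å for C5-C6 at the transition state of channel 2. Where does H6 sit between its two carbons? The calculation finds that C2-H6 at the transition state of channel 2, 1.27 Å, is shorter than C6-H6, 1.46 Å. On progress, at the transition state of channel 2, C2-H6, C6-H6 and N8-C2 are about equally far along. The fourth bond is the carbon-carbon bond that releases the carbonyl fragment, and at the transition state of channel 2, N8-C2 is further along than C5-C6. Overall, the transition state of channel 2 is central.

Now energies. For everything below, energies are given in electronic energy at B3LYP-D3/TZVP in the gas phase, unless something else is named, and a barrier is counted from the reactant as the data set optimised it on its own. The energies are the RGD1 data set's own, at B3LYP-D3/TZVP; the set assigned each saddle point to its reaction with a trained classifier and reports no path followed from any of them at a DFT level; bond orders and charges are ours, at B3LYP-D3(BJ)/def2-SVP on the data set's geometries.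

Barriers: the calculation finds that going from channel 1 to channel 2 raises the barrier in electronic energy at B3LYP-D3/TZVP in the gas phase (above the reactant as the data set optimised it on its own) by 10.3 kcal/mol, from 62.8 kcal/mol to 73.1 kcal/mol. The verdict from these numbers: channel 1 is favoured over channel 2, of the channels that the data set holds from this reactant. For the two product sides, the calculation finds that the reaction energy in electronic energy at B3LYP-D3/TZVP in the gas phase (between the molecules of the two sides, each as the data set optimised it on its own) on channel 2, 16.4 kcal/mol, is higher than that on channel 1, 6.1 kcal/mol.

Back to the shared bond, side by side: the calculation finds that N8-C2 at the transition state of channel 1, 2.16 Å, is longer than that bond at the transition state of channel 2, 2.00 Å. Does the N8-C2 distance at the transition state go along with the barrier here? In this pair the lower barrier in electronic energy at B3LYP-D3/TZVP in the gas phase goes with the longer N8-C2 distance at the transition state.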